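The forecaster thought first of a four-centre exchange on seeing `CCO` next to `CC(O)/C(O)=N/O`. The labelled reaction is `CC(O)/[C:3](O)=[N:8]/O.C[CH2:2][OH:1]>>CC(O)[C:3](O)([N:8](O)[CH2:2]C)[OH:1]`, and the single product is `C[CH2:2][N:8](O)[C:3](O)([OH:1])C(C)O`. Read off the drawings, the job is plain enough. C2-O1 breaks, so the ethyl group leaves its oxygen. C2-N8 forms, which puts that ethyl group on nitrogen. C3-O1 forms, and C3 then carries two hydroxyl groups besides the nitrogen. C3-N8, drawn double in the reactant, drops to a single bond. The four reacting atoms C2, O1, C3 and N8 make up a ring of four atoms at the transition state.

The forecaster reasoned that the bond between a saturated carbon and oxygen would be costly to break. It reasoned that a hydroxyl oxygen without a proton added should be a poor leaving group. The forecaster judged the nitrogen to be a weakened nucleophile because of its own hydroxyl substituent. It thought that the small ring would force a bent displacement at the ethyl carbon, and that the oxygen would have to approach C3 at a poor angle. The forecaster assumed that the methyl group on the transferring carbon could give only slight help. From all this the forecaster expected a very costly step.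

For the geometry, the forecaster pictured the transferring carbon about evenly placed between oxygen and nitrogen, and it expected both partial bonds to be stretched to much the same length. The forecaster thought that the product would not be strongly stabilised against the reactants. It therefore expected a transition state of the central kind.

Now the calculation, geometry first. The saddle point shows 2.40 Å for C2-N8 and 1.54 Å for C3-O1 and 2.03 Å for C2-O1 at the transition state. For what comes next, the charges are IAO charges and the bond orders are of Wiberg's kind, in the IAO basis, at B3LYP-D3(BJ)/def2-SVP on the data set's geometries. The ethyl carbon is held on the nitrogen side with a bond order of 0.37 for C2-N8 at the transition state and on the oxygen side with a bond order of 0.37 for C2-O1. The bond from oxygen to the old imine carbon has a bond order of 0.73 for C3-O1, and the calculation gives a bond order of 1.14 for C3-N8. On how much of its change each bond has made: C2-N8 has made 37% of its change in bond order, and C3-O1 has made 76% of its change in bond order. For the breaking bond, C2-O1 has made 63% of its change in bond order. Over the set, the three forming and breaking bonds have made 59% of their change in bond order on average. The charges at the ethyl carbon and its old partner are -0.04 e on C2 and -0.50 e on O1.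

The question of cost needs a convention: what follows is electronic energy at B3LYP-D3/TZVP in the gas phase wherever nothing else is named, with each barrier counted from the separate reactants, each as the data set optimised it on its own. Bond orders and charges are ours, at B3LYP-D3(BJ)/def2-SVP on the geometries of the RGD1 data set; the energies are that set's own, at B3LYP-D3/TZVP; the set assigned the saddle point to this reaction with a trained classifier, and it reports no path followed from it at a DFT level. The calculation gives a barrier in electronic energy at B3LYP-D3/TZVP in the gas phase (above the separate reactants, each as the data set optimised it on its own) that comes to 65.7 kcal/mol. For the balance between the two sides it gives a reaction energy of -15.4 kcal/mol in electronic energy at B3LYP-D3/TZVP in the gas phase (between the molecules of the two sides, each as the data set optimised it on its own). The way back has a reverse barrier of 81.1 kcal/mol in electronic energy at B3LYP-D3/TZVP in the gas phase (above the product as the data set optimised it on its own).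

That leaves the verdicts, item by item. On the barrier: the blind forecast of 62.0 kcal/mol for the barrier in electronic energy at B3LYP-D3/TZVP in the gas phase (above the separate reactants, each as the data set optimised it on its own) lies 3.7 kcal/mol under the calculated value. On the new bond to nitrogen: the blind forecast of 2.05 Å for C2-N8 at the transition state is 0.35 Å shorter than the calculated value. On the breaking bond of the alcohol: the forecast of 2.00 Å for C2-O1 is 0.03 Å shorter than the calculated value and counts as a hit. On the position of the saddle point: the blind forecast that the transition state would be central holds: this is a central transition state.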